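Bonds to make and break, read off `C=[C:5](C)[NH:9]/[CH:7]=[N:2]/C>>[H]/[N:9]=[CH:7]/[N:2](C)[C:5](=C)C`: C5-N2 has to be made and N9-C5 has to be broken. This step is classed by the bonds that change in it: a carbon-nitrogen bond forms, a carbon-nitrogen bond breaks, a carbon-nitrogen single bond becomes a double bond and a carbon-nitrogen double bond becomes a single bond; the other members are steps that start from one molecule, taken from a public data set and computed anew, that share this pattern. For the class it counts which bonds change and which of them share an atom, nothing else in the molecule; no member has more than 9 non-hydrogen atoms. The reactant is an open-chain formamidine, one molecule, no ring anywhere in it as drawn. Its carbon C7 bears one hydrogen and links two different nitrogens. N9 is the amine-type nitrogen: it carries a hydrogen and has single bonds to C7 and C5. N2 is the imine-type nitrogen: it has a double bond to C7 and carries a methyl group. C5 is an alkene carbon with a methyl group and a double bond to a methylene end. The substituent on N9 is an isopropenyl group. Note that C5 and N2 start out unbonded, with N9 and C7 lying between them. Alongside the two changes above, N9-C7 rises to a double bond and C7-N2 drops to a single bond. At the saddle point, C5, N9, C7 and N2 form a ring of four atoms. The product is also a formamidine, now with the isopropenyl group on N2: N2 bears C5, C7 and its methyl group through single bonds, and N9 bears a hydrogen and its new double bond to C7. The two barriers told here count from the minimum at the reactant end of the path; in this class one molecule passes through the saddle point; all at B3LYP-D3(BJ)/def2-SVP in the gas phase, the geometries and harmonic frequencies too. The zero-point energy is the vibrational energy left at absolute zero; the saddle point's share less the starting point's is added to the electronic barrier. This step has an electronic barrier of 63.3 kcal/mol; with zero-point energy it stands at 60.4 kcal/mol: a correction of -2.9 kcal/mol. Over 76 counted steps of the class: a median correction of -2.2 kcal/mol, -3.1 kcal/mol to -1.5 kcal/mol for four in five; this step's correction lies inside that range. An estimate for a further step of the class: its electronic barrier with 2.2 kcal/mol taken off, give or take 0.9 kcal/mol; at least four counted steps in five bear that out. Here: 63.3 kcal/mol less 2.2 kcal/mol leaves 61.1 kcal/mol, against 60.4 kcal/mol computed: 0.7 kcal/mol apart, inside the margin.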